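`COC(=O)[CH:1]=[N+:8]=[N-:9].O=[N+]([O-])[C:2]1=[CH:7]CCC1`

The bonds to make are C1-C7 and N9-C2, and we read them off the reaction as drawn: `COC(=O)[CH:1]=[N+:8]=[N-:9].O=[N+]([O-])[C:2]1=[CH:7]CCC1>>COC(=O)[C@@H:1]1[N:8]=[N:9][C@@:2]2([N+](=O)[O-])CCC[C@@H:7]12`. C1 carries the ester group and C2 carries the nitro group. C1-N8 drops to a single bond, C7-C2 drops to a single bond, and a new ring of five atoms closes through C1, N8, N9, C2 and C7. The step drawn here, read from left to right, is a 1,3-dipolar cycloaddition of a diazo compound to an alkene.

That much we can draw. Now we want a height on the board. How high is the saddle point? And what do we mean by the barrier: which number do we get when we change the kind of energy, the level of theory or the medium?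

We settle our terms at the start: unless something else is named, barriers are counted from the separated molecules and given in electronic energy, in the gas phase, at ωB97M-V/def2-TZVP//B3LYP-D3(BJ)/def2-SVP. On those terms the calculation gives a barrier of 13.4 kcal/mol at ωB97M-V/def2-TZVP//B3LYP-D3(BJ)/def2-SVP in the gas phase, in electronic energy, above the separated molecules.

We keep the same saddle point and the same two molecules, and we walk through the kinds of energy one at a time. With the zero-point term included, we stand at a barrier of 14.6 kcal/mol at ωB97M-V/def2-TZVP//B3LYP-D3(BJ)/def2-SVP in the gas phase, in electronic energy with zero-point energy, above the separated molecules.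

Enthalpy is the next entry on the board, with a barrier of 14.1 kcal/mol at ωB97M-V/def2-TZVP//B3LYP-D3(BJ)/def2-SVP in the gas phase, in enthalpy, above the separated molecules.

Free energy comes next, and we write down a barrier of 28.3 kcal/mol at ωB97M-V/def2-TZVP//B3LYP-D3(BJ)/def2-SVP in the gas phase, in free energy (harmonic, 1 atm), above the separated molecules. The low-mode treatment gives a barrier of 28.9 kcal/mol at ωB97M-V/def2-TZVP//B3LYP-D3(BJ)/def2-SVP in the gas phase, in free energy (low modes after Grimme, 1 atm), above the separated molecules.

The standard state of a free energy for dissolved molecules is the reference concentration at which each species is counted. Counted that way, the harmonic free energy gives a barrier of 26.4 kcal/mol at ωB97M-V/def2-TZVP//B3LYP-D3(BJ)/def2-SVP in the gas phase, in free energy (harmonic, 1 M), above the separated molecules.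

Now we hold the geometries still and change the level. Side by side, the barrier in electronic energy above the separated molecules in the gas phase, always with the saddle point and the minima on both sides as optimised at B3LYP-D3(BJ)/def2-SVP, comes to 8.6 kcal/mol at B3LYP-D3(BJ)/def2-SVP, 11.5 kcal/mol at M06-2X/6-311+G(d,p), 11.9 kcal/mol at PBE0-D3(BJ)/def2-TZVP, 11.9 kcal/mol at ωB97X-D/def2-SVP and 13.4 kcal/mol at ωB97M-V/def2-TZVP.

One more change stays on the board. First, the barrier, counted from the separated molecules, moves by 0.1 kcal/mol on the way from the gas phase into the SMD (solvation model based on density) continuum model of acetonitrile, at B3LYP-D3(BJ)/def2-SVP, in electronic energy: the two values count as about the same. Then, the barrier, counted from the separated molecules, moves by 0.9 kcal/mol on the way from the gas phase into the SMD (solvation model based on density) continuum model of toluene, at B3LYP-D3(BJ)/def2-SVP, in electronic energy: the two values count as about the same.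

Where does the step lead, once the new ring is closed?

The step shows a reaction energy of -17.0 kcal/mol at B3LYP-D3(BJ)/def2-SVP in the gas phase, in electronic energy, between the minima at the two ends of the path.

The step ends with a reaction energy of -25.7 kcal/mol at ωB97M-V/def2-TZVP//B3LYP-D3(BJ)/def2-SVP in the gas phase, in electronic energy, between the minima at the two ends of the path.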